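The fluoro member: `O=[c:9]1[o:4][c:1](-c2ccc(F)o2)[n:3][s:8]1>>O=[C:9]=[O:4].Fc1ccc([C:1]#[N+:3][S-:8])o1`

The 3,5-difluorophenyl member: `O=[c:9]1[o:4][c:1](-c2ccc(-c3cc(F)cc(F)c3)o2)[n:3][s:8]1>>O=[C:9]=[O:4].Fc1cc(F)cc(-c2ccc([C:1]#[N+:3][S-:8])o2)c1`

The two reactions drawn here belong to one class: read from left to right, each is a loss of carbon dioxide from a 1,3,4-oxathiazol-2-one to a nitrile sulfide.

What stays the same in both: the core, a five-membered oxathiazolone ring with a furan ring attached to it. Going round the oxathiazolone, the atoms run C1, N3, S8, C9, O4, and O4 is bonded back to C1. C9 is the carbonyl carbon, bonded to S8 and O4 and carrying the exocyclic oxygen. C1 carries the furan, through a furan carbon next to the furan oxygen.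

The bond changes are the same in the fluoro member and the 3,5-difluorophenyl member. C1-O4 breaks and S8-C9 breaks, both of them ring bonds. No bond forms between atoms that were apart. C9-O4 rises to a double bond. C1-N3 is drawn as a triple bond on the product side.

The one change is out on the furan, at its other carbon next to the furan oxygen: the fluoro member has a fluorine there, the 3,5-difluorophenyl member a 3,5-difluorophenyl group. That carbon is neither a reacting atom nor next to one: the furan oxygen and the linking furan carbon lie between it and C1.

Each member gives carbon dioxide, built from C9, O4 and the carbonyl oxygen, plus a nitrile sulfide, the chain C1, N3, S8, with a formal positive charge on N3 and a formal negative charge on S8. The furan stays on C1 and keeps its fluorine or its 3,5-difluorophenyl group.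

The kind of energy and the medium stay the same throughout: electronic energy, in the gas phase; no structure is optimised anew for either level: the geometries are those of B3LYP-D3(BJ)/def2-SVP; a barrier means, for both members, the height above the reactant at its lowest located minimum; at 1.0 kcal/mol or less a gap counts as too close to call. At M06-2X/def2-TZVP one finds a barrier of 42.4 kcal/mol for the fluoro member and of 42.8 kcal/mol for the 3,5-difluorophenyl member: 0.4 kcal/mol apart, and so too close to call. The fluoro member's barrier stands at 42.4 kcal/mol and the 3,5-difluorophenyl member's at 43.9 kcal/mol at ωB97M-V/def2-TZVP: the fluoro member has the lower one, by 1.5 kcal/mol. The barriers move by 0.0 kcal/mol for the fluoro member and by +1.1 kcal/mol for the 3,5-difluorophenyl member between M06-2X/def2-TZVP and ωB97M-V/def2-TZVP; the 3,5-difluorophenyl member's barrier less the fluoro member's makes a gap of +0.4 kcal/mol before the change and of +1.5 kcal/mol after, a move of 1.1 kcal/mol. For the 189 pairs counted in this class, which 157 reactions make up, by size, the median move is 1.1 kcal/mol for a barrier and 0.1 kcal/mol for a gap, and eight gaps of ten move by 0.3 kcal/mol or less; the order that is called at M06-2X/def2-TZVP, in 97 pairs, stands at ωB97M-V/def2-TZVP in 96, is turned round in none and is too close to call in 1; this pair is one of those counted. When a further pair of the class is taken up, what the gap is at M06-2X/def2-TZVP serves as the estimate at ωB97M-V/def2-TZVP, and 0.3 kcal/mol is what eight of ten keep within; a barrier by itself moves by 1.1 kcal/mol in the median, at least twice as far as a gap (0.1 kcal/mol); what is counted is how the change of level carries through a pair, not the error of either level. The gap of this pair moves by 1.1 kcal/mol, which lies beyond the 0.3 kcal/mol of eight in ten; the order of the two is too close to call at M06-2X/def2-TZVP and called at ωB97M-V/def2-TZVP, with the fluoro member the lower.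

How often such an estimate holds was counted on some computed cases of the class; for further cases it may hold less often.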